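The case under discussion is `C1CC1[C:6]#[N+:4][O-:5].C[C:3](C)=[CH2:8]>>C[C:3]1(C)[O:5][N:4]=[C:6](C2CC2)[CH2:8]1`, and its structures already say which groups stand beside the reacting atoms. One reactant is a nitrile oxide: a cyclopropyl ring is attached to C6, C6 is joined by a triple bond to N4, and N4 is bonded to O5, with a formal positive charge on N4 and a formal negative charge on O5. The other reactant is an alkene: C3 carries two methyl groups, C8 is a methylene end, and a double bond joins the two. The cyclopropyl ring therefore stands next to one end of a three-atom chain, and the two methyl groups stand on one end of the alkene.

What does the product show of how the ends meet? As drawn, it holds a ring of five atoms, C3, O5, N4, C6 and C8, so C6 is bonded to C8 and O5 is bonded to C3. The carbon end of the chain has met the methylene end, and the oxygen end has met the carbon with the two methyl groups. C3 is now a ring carbon with both methyl groups still on it, C8 is a ring methylene, and C6 still carries the cyclopropyl ring. The formal charges on N4 and O5 are absent from the product. Two bonds form, C6-C8 and O5-C3, in the same step, whose transition state has the reacting atoms in a ring of five atoms.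

How high is the barrier of this step? Each number in a solvent rests on single points at the gas-phase geometries, in electronic energy at B3LYP-D3(BJ)/def2-SVP, and is set against the gas phase; the barrier is counted from the complex of the two partners; up to 0.5 kcal/mol counts as about the same. The step has, in the calculation, a barrier of 14.9 kcal/mol in the gas phase. In the conductor-like model acetonitrile raises the barrier by 0.7 kcal/mol and toluene raises it by 0.4 kcal/mol: the second counts as about the same as in the gas phase. In SMD acetonitrile raises the barrier by 0.8 kcal/mol and toluene raises it by 0.6 kcal/mol. The conductor-like model and SMD lie within 0.5 kcal/mol of each other in the barrier, for each solvent. By charge is meant the IAO charge. The labelled atoms are C6, N4 and O5 of the chain that bears the cyclopropyl ring and C3 and C8 of the alkene: C6-C8 and O5-C3 form, C6-N4 drops to a double bond, and C8-C3 drops to a single bond. Signs aside, the labelled atoms bear about as much charge at the transition state as at the reactant end of the path. In every 100 steps computed alike whose labelled atoms bear about as much charge, signs aside, at the transition state, acetonitrile in the conductor-like model lowers the barrier in 51, raises it in 16 and leaves it about the same in 33: this step belongs to the 16 with the higher barrier; in SMD acetonitrile raises this step's barrier.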